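`c1nn(CCCC)c(=O)[c:6]([Cl:2])c1OCc1oc(-c2ccc(cc2)Cl)nn1.c1cc(F)cc[c:5]1[O-:3]`

You have two bonds to watch today, C6-O3 and C6-Cl2, and here is the step as drawn: `c1nn(CCCC)c(=O)[c:6]([Cl:2])c1OCc1oc(-c2ccc(cc2)Cl)nn1.c1cc(F)cc[c:5]1[O-:3]>>n1(c([c:6](c(OCc2oc(nn2)-c2ccc(cc2)Cl)cn1)[O:3][c:5]1ccc(F)cc1)=O)CCCC.[Cl-:2]`. The step is an attack of an anion at an aromatic carbon that carries a halogen. C6-O3 forms, C6-Cl2 breaks, and O3 keeps its bond to C5.

What sits around C6? The substrate carries a six-membered ring with two adjacent nitrogens. In that ring, C6 lies between the carbonyl carbon and the carbon bearing the ether oxygen. O3 carries the negative charge of the 4-fluorophenoxide, and fluorine sits on the ring carbon opposite C5.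

So here are your questions. How long are the two bonds at the saddle point? How much bonding do those lengths carry? Does C5-O3 change as well? Which partner gives electrons? And how high is the barrier?

Take the lengths. In the reactant you find a C6-Cl2 length of 1.72 Å at the start of the path. The saddle point shows lengths of 1.79 Å for C6-O3 and 1.76 Å for C6-Cl2 at the transition state. In the product you have a C6-O3 separation of 1.37 Å at the product end.

Now the bonding. For this question, GFN2-xTB supplied both the charges and the Wiberg bond orders. At the transition state you see C6-O3 with a bond order of 0.48 in the transition structure, beside C6-Cl2 with a bond order of 0.95. What about the other bond of O3? There you have C5-O3 with a bond order of 1.19.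

Which partner gives electrons, then? In the calculation, the 4-fluorophenoxide has given up charge at the transition state, and the substrate has taken up charge at the transition state.

How high is the step? The neural network potential OrbMol v2 supplied both geometries and energies. Remember that values are gas-phase free energy (298 K and 1 atm, Grimme's treatment of low modes), measured from the partners' complex, where nothing else is named. The step has a barrier of 19.6 kcal/mol. And the two sides compared? The calculation finds a reaction energy of -16.1 kcal/mol, from start to end of the path, where the products stay together as one complex. The path was followed from one starting conformer. The potential imitates ωB97M-V with def2-TZVPD. To agree with DFT on like steps, the energy of the saddle point was lowered by three tenths of a kcal/mol.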